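Bonds to make in `CS[c:9]1o[cH:3][cH:8][cH:4]1.C1CC1[CH:7]=[O:2]>>CS[C@:9]12O[C@H:3]([CH:8]=[CH:4]1)[C@@H:7](C1CC1)[O:2]2`: C3-C7 and C9-O2, and none to break, only double bonds to give up. As drawn, from left to right, this step is a hetero-Diels-Alder reaction of a diene with a heterodienophile.

The first molecule is a furan, with double bonds C3-C8 and C4-C9 as drawn. C3 and C9 are the ends of the diene, and both are joined to the furan oxygen. C9 carries a methylsulfanyl group and C3 carries a hydrogen. The second molecule is cyclopropanecarbaldehyde: C7 carries a hydrogen and the cyclopropyl group, and its double bond to O2 is the heterodienophile. C3-C8 drops to a single bond, C4-C9 drops to a single bond, and C8-C4 rises to a double bond. C7-O2 drops to a single bond. New in the product is the ring C3, C7, O2, C9, C4, C8, bridged across C3 and C9 by the furan oxygen. C9 now bears the methylsulfanyl group, the furan oxygen and O2, while C3 bears its hydrogen, the furan oxygen and C7.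

One level throughout, B3LYP-D3(BJ)/def2-SVP, gas phase, geometries and harmonic frequencies included; in this class two molecules meet at the saddle point; each barrier is taken from the separated molecules. Zero-point energy is what a molecule's vibrations keep at absolute zero; a barrier takes in its change from starting point to saddle point. For this step the calculation gives 22.5 kcal/mol in electronic energy and 24.0 kcal/mol with zero-point energy: its correction is +1.5 kcal/mol. The class is counted over 630 steps: their median correction is +2.0 kcal/mol, and four in five of them fall between +1.4 kcal/mol and +2.5 kcal/mol; the step told here lies inside that range. With only the electronic barrier of a further step in hand: add 2.0 kcal/mol, keep 0.6 kcal/mol as margin; at least four of five counted steps lay inside. The rule's answer for this step is 24.5 kcal/mol, the calculated barrier 24.0 kcal/mol; they part by 0.5 kcal/mol: inside the margin.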